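The fluoro member: `FC(F)(F)[C:3]1=[CH:8][C@@H:2](F)[O:9]1>>FC(F)(F)[C:3](/[CH:8]=[CH:2]/F)=[O:9]`. The methoxy member: `CO[C@@H:2]1[CH:8]=[C:3](C(F)(F)F)[O:9]1>>CO/[CH:2]=[CH:8]/[C:3](C(F)(F)F)=[O:9]`.

One class holds both reactions shown: taken from left to right as drawn, either one is a four-electron ring opening of a 2H-oxete.

Same in the fluoro member and the methoxy member: the left-hand side is a four-membered ring bearing a trifluoromethyl group, and the right-hand side is an open chain with that group on a carbonyl carbon. Ring atoms, in sequence: O9, C2, C8, C3, with O9 bonded to both C2 and C3. The trifluoromethyl group is on C3, and C3 and C8 share the ring double bond. On the right-hand side, C3 carries O9 as the carbonyl oxygen, and C8 joins C3 to C2. In both members, O9-C2 breaks, and the ring is gone with it. O9-C3 rises to a double bond, C8-C2 rises to a double bond, and C3-C8 drops to a single bond. The right-hand side has no bond between atoms that are unbonded on the left. The one changed group is the substituent on C2: a fluorine atom in the fluoro member, a methoxy group attached through its oxygen in the methoxy member. On the left-hand side it sits on C2, a ring atom bonded to O9 and C8, directly on an atom whose bonds change. On the right-hand side it sits on the same atom, now the chain end, with C8 between C2 and C3.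

Lower means further towards the negative; at 1.0 kcal/mol or less apart, two reaction energies are too close to call; neither the kind of energy nor the medium changes: each number is an electronic reaction energy in the gas phase; structures are not part of the comparison: reactants and products are those optimised at B3LYP-D3(BJ)/def2-SVP for both levels; one definition serves both members: right-hand side less left-hand side, taken between the reactant and the product, each at its lowest located minimum.

Taken at M06-2X/def2-TZVP, the reaction energy is -22.6 kcal/mol in the fluoro member's case and -27.8 kcal/mol in the methoxy member's, so that the methoxy member lies 5.2 kcal/mol lower.

The reaction energies at ωB97M-V/def2-TZVP are -22.8 kcal/mol (the fluoro member) and -27.5 kcal/mol (the methoxy member), so that the methoxy member lies 4.7 kcal/mol lower.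

On paper, the methoxy member's reaction forwards and the fluoro member's backwards add up to an exchange, whose energy is the methoxy member's reaction energy less the fluoro member's.

Putting ωB97M-V/def2-TZVP in place of M06-2X/def2-TZVP shifts the fluoro member's reaction energy by -0.2 kcal/mol and the methoxy member's by +0.3 kcal/mol; the difference between the two changes by 0.5 kcal/mol, from -5.2 kcal/mol to -4.7 kcal/mol.

For 368 pairs from 264 reactions of the class, a pair's difference changes by a median of 0.4 kcal/mol, against 0.3 kcal/mol for a reaction energy alone, both as sizes; in eight pairs out of ten the change is 0.8 kcal/mol or less; of 296 pairs with a lower member at M06-2X/def2-TZVP, that member is still the lower at ωB97M-V/def2-TZVP in 280, the other one in none, and the call is too close in 16; this pair is part of that count.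

If the pair is a new one of this class, take the difference at ωB97M-V/def2-TZVP to be its value at M06-2X/def2-TZVP: within 0.8 kcal/mol of that value eight times out of ten; of the 296 ranked pairs the ranking survives in 280; for a single reaction energy the median shift, 0.3 kcal/mol, is not above the 0.4 kcal/mol by which a difference changes; whether either level is right in itself, these counts do not say.

In this pair the difference changes by 0.5 kcal/mol, within the rule's 0.8 kcal/mol; at M06-2X/def2-TZVP as at ωB97M-V/def2-TZVP, the lower reaction energy belongs to the methoxy member.

How often such an estimate holds was counted on some computed cases of the class; for further cases it may hold less often.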